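`CS[CH:6]=[C:7]=O.CS[CH:5]=[C:8]=O`

Each reactant carries a methylthio group, attached through its sulfur atom, on a carbon that also bears one hydrogen: C6 in one molecule, C5 in the other. Next to that carbon stands a carbon bearing a doubly bonded oxygen, C7 beside C6 and C8 beside C5, and each of these two is also doubly bonded to its hydrogen-bearing neighbour. The step as drawn is `CS[CH:6]=[C:7]=O.CS[CH:5]=[C:8]=O>>CS[C@H:6]1[C:7](=O)[C@H:5](SC)[C:8]1=O`. The step drawn here, read from left to right, is a [2+2] cycloaddition of two ketenes to a cyclobutane-1,3-dione. The two reactants are one compound, told apart by their labels alone. The right side holds a single molecule, `CS[C@H:6]1[C:7](=O)[C@H:5](SC)[C:8]1=O`, whose skeleton is a four-membered ring of carbon atoms. C6-C8 forms between the hydrogen-bearing carbon of one reactant and the oxygen-bearing carbon of the other. C7-C5 forms in the same step, between the other two labelled atoms. C6-C7 drops to a single bond, and C5-C8 drops to a single bond. In the product, C7 and C8 are carbonyl carbons, each bonded to both C6 and C5. C6 and C5 each carry one hydrogen and one methylthio group, and the drawing specifies the configuration at each of them. Electronic energies in the gas phase are used throughout; both levels are run on one set of geometries, from B3LYP-D3(BJ)/def2-SVP; a reaction energy is the difference between the separate, relaxed molecules of the two sides. At B3LYP-D3(BJ)/def2-SVP this step's reaction energy is -24.8 kcal/mol; at B3LYP-D3(BJ)/def2-TZVP it is -17.8 kcal/mol, a shift of +7.0 kcal/mol. Within the class, over 52 counted steps, the shift has its median at +6.9 kcal/mol; +6.0 kcal/mol to +8.0 kcal/mol holds eight of ten; among those counted, this step lies inside that span. With a further step of this class in hand, add 6.9 kcal/mol to the value at B3LYP-D3(BJ)/def2-SVP, and the result estimates that step's reaction energy at B3LYP-D3(BJ)/def2-TZVP; 1.1 kcal/mol is the margin, that span's farthest reach from its median; it is the shift's spread that the margin measures: how near either level comes to the true value is another matter. This step by the rule: -24.8 kcal/mol plus 6.9 kcal/mol comes to -17.9 kcal/mol; the calculation at B3LYP-D3(BJ)/def2-TZVP has -17.8 kcal/mol; the two values lie 0.1 kcal/mol apart, inside the margin. With the geometries unchanged, a better level, ωB97M-V/def2-TZVP, gives this step a reaction energy of -23.8 kcal/mol.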